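`FC(F)(F)[C:5]([CH:3]=[CH2:2])=[CH2:1].FC(F)[CH:4]=[O:6]`

Two bonds have to be made, C2-C4 and C1-O6, and the reaction as drawn is `FC(F)(F)[C:5]([CH:3]=[CH2:2])=[CH2:1].FC(F)[CH:4]=[O:6]>>FC(F)[C@@H:4]1[CH2:2][CH:3]=[C:5](C(F)(F)F)[CH2:1][O:6]1`. As drawn, from left to right, this step is a hetero-Diels-Alder reaction of a diene with a heterodienophile. The drawing also asks for changes in bonds that stay in place. C2-C3 drops to a single bond, C5-C1 drops to a single bond and C4-O6 drops to a single bond, while C3-C5 rises to a double bond. Nothing is lost from either starting molecule. The trifluoromethyl group stays on C5 and the difluoromethyl group stays on C4, so the product carries both on a ring of six atoms that contains O6 and one double bond, C3-C5.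

Anyone planning this step wants three answers. How high is the barrier? How much energy comes out of the step? And how far do those numbers differ from one level to the next?

The saddle point and the minima on both sides were optimised at B3LYP-D3(BJ)/def2-SVP in gas phase, and every other level here is a single point on those structures. In the optimised saddle point the reacting atoms form a ring of six atoms, and its shape is endo. Unless something else is named, an energy here is an electronic energy at B3LYP-D3(BJ)/def2-SVP in the gas phase and a barrier is counted from the separated molecules. Start with the level that found the structures: the calculation has a barrier that comes to 11.9 kcal/mol in electronic energy above the separated molecules at B3LYP-D3(BJ)/def2-SVP in the gas phase. For the step from end to end, it has a -36.4 kcal/mol reaction energy in electronic energy between the separate, relaxed molecules of the two sides at B3LYP-D3(BJ)/def2-SVP in the gas phase.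

Now the basis set is swapped and the dispersion term stays in. That single point gives a barrier that comes to 11.2 kcal/mol in electronic energy above the separated molecules at B3LYP-D3(BJ)/6-31G(d)//B3LYP-D3(BJ)/def2-SVP in the gas phase. Beside it stands a -35.9 kcal/mol reaction energy in electronic energy between the separate, relaxed molecules of the two sides at B3LYP-D3(BJ)/6-31G(d)//B3LYP-D3(BJ)/def2-SVP in the gas phase. With B3LYP-D3(BJ)/def2-SVP as the reference, B3LYP-D3(BJ)/6-31G(d)//B3LYP-D3(BJ)/def2-SVP moves the barrier, counted from the separated molecules, by no more than 0.7 kcal/mol, in electronic energy in the gas phase: the two values count as about the same.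

Next the dispersion term is taken away and the original basis set returns. Here the calculation shows a barrier that comes to 19.3 kcal/mol in electronic energy above the separated molecules at B3LYP/def2-SVP//B3LYP-D3(BJ)/def2-SVP in the gas phase. The other end of the step comes with a -31.2 kcal/mol reaction energy in electronic energy between the separate, relaxed molecules of the two sides at B3LYP/def2-SVP//B3LYP-D3(BJ)/def2-SVP in the gas phase. At B3LYP-D3(BJ)/def2-SVP, in electronic energy, the D3(BJ) dispersion term lowers the barrier, counted from the separated molecules, by 7.4 kcal/mol.

Then the basis set is swapped once again, still with no dispersion term. This single point has a barrier that comes to 18.5 kcal/mol in electronic energy above the separated molecules at B3LYP/6-31G(d)//B3LYP-D3(BJ)/def2-SVP in the gas phase. Its counterpart for the step is a -30.7 kcal/mol reaction energy in electronic energy between the separate, relaxed molecules of the two sides at B3LYP/6-31G(d)//B3LYP-D3(BJ)/def2-SVP in the gas phase. With B3LYP-D3(BJ)/def2-SVP as the reference, B3LYP/6-31G(d)//B3LYP-D3(BJ)/def2-SVP gives a barrier, counted from the separated molecules, that is 6.6 kcal/mol higher, in electronic energy in the gas phase.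

Two single points remain, and they differ in basis set. The first of them comes up next, with a barrier that comes to 14.1 kcal/mol in electronic energy above the separated molecules at M06-2X/6-31G(d)//B3LYP-D3(BJ)/def2-SVP in the gas phase. Its figure for the step is a -42.3 kcal/mol reaction energy in electronic energy between the separate, relaxed molecules of the two sides at M06-2X/6-31G(d)//B3LYP-D3(BJ)/def2-SVP in the gas phase. With B3LYP-D3(BJ)/def2-SVP as the reference, M06-2X/6-31G(d)//B3LYP-D3(BJ)/def2-SVP gives a barrier, counted from the separated molecules, that is 2.2 kcal/mol higher, in electronic energy in the gas phase. The last single point brings a barrier that comes to 16.9 kcal/mol in electronic energy above the separated molecules at M06-2X/6-311+G(d,p)//B3LYP-D3(BJ)/def2-SVP in the gas phase. To go with that barrier there is a -37.4 kcal/mol reaction energy in electronic energy between the separate, relaxed molecules of the two sides at M06-2X/6-311+G(d,p)//B3LYP-D3(BJ)/def2-SVP in the gas phase. With B3LYP-D3(BJ)/def2-SVP as the reference, M06-2X/6-311+G(d,p)//B3LYP-D3(BJ)/def2-SVP gives a barrier, counted from the separated molecules, that is 5.0 kcal/mol higher, in electronic energy in the gas phase.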